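For the step `O=c1o[cH:9][c:2](-c2ccccc2)[cH:8][cH:3]1.OC[C:5]#[CH:1]>>O=C1O[C@@H:9]2[C:2](c3ccccc3)=[CH:8][C@H:3]1[C:5](CO)=[CH:1]2`, which bonds change between which atoms, and how high is its barrier? As drawn, from left to right, this step is a Diels-Alder reaction of a 2-pyrone with an alkyne.

On the pyrone, C3 carries one hydrogen and stands next to the carbonyl carbon of the ring ester group. C9 also carries one hydrogen and stands next to the ring oxygen. Between these two lie C8, with one hydrogen, and C2, which carries the phenyl group, so the chain of ring carbons runs C3, C8, C2, C9. The ring has six atoms, five carbons and one oxygen. Written with localised bonds, it has double bonds at C3-C8 and C2-C9, with a single bond at C8-C2. The alkyne offers two reacting atoms: C5 carries the hydroxymethyl group, and C1 is the terminal carbon with its hydrogen.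

Two bonds form. C3-C5 joins the ring carbon next to the carbonyl group to the alkyne carbon with the hydroxymethyl group, and C9-C1 joins the ring carbon next to the oxygen to the terminal alkyne carbon. C8-C2 rises to a double bond. C3-C8 drops to a single bond, and C2-C9 drops to a single bond. The C5-C1 triple bond becomes a double bond.

The product is a bridged bicycle: C3 and C9, each now saturated and bearing one hydrogen, are linked by three bridges. These are the ester group, the C8-C2 double bond with the phenyl group on C2, and the C5-C1 double bond with the hydroxymethyl group on C5.

Counted from the separated molecules: electronic energies, gas phase, geometries from B3LYP-D3(BJ)/def2-SVP throughout. The barrier of this step: 19.9 kcal/mol at M06-2X/def2-TZVP; 19.4 kcal/mol at ωB97M-V/def2-TZVP; the move, -0.5 kcal/mol. Among the 163 steps of its class computed alike the median move is -0.5 kcal/mol; between -1.0 kcal/mol and -0.1 kcal/mol lie eight of ten: this step lies inside that span. Between M06-2X/def2-TZVP and ωB97M-V/def2-TZVP the class's median move is small, -0.5 kcal/mol: on a next step of this class computed alike it is the allowance that counts: 0.5 kcal/mol around the barrier at M06-2X/def2-TZVP with the median added, as in eight of ten or more of these steps. On this step itself 19.9 kcal/mol with the median added gives 19.4 kcal/mol, 0.0 kcal/mol from the 19.4 kcal/mol at ωB97M-V/def2-TZVP: within that allowance; with nothing added the two barriers lie 0.5 kcal/mol apart; this step is itself among the 163 steps counted.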